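`CO[C:5](=[O:4])[CH-:1][N+:8]#[C:3]c1ccc(F)cc1>>CO[c:5]1[o:4][c:3](-c2ccc(F)cc2)[n:8][cH:1]1`

`CO[C:5](=[O:4])[CH-:1][N+:8]#[C:3]c1cccnc1>>CO[c:5]1[o:4][c:3](-c2cccnc2)[n:8][cH:1]1`

Read from left to right, both reactions drawn here are of one class: each is a ring closure of a C-acyl nitrile ylide to an oxazole.

The single change between the two structures is the group on C3: a 4-fluorophenyl ring in the 4-fluorophenyl member, a 3-pyridyl ring in the 3-pyridyl member. In the 4-fluorophenyl member the fluorine stands para to the ring's link to C3; in the 3-pyridyl member the ring nitrogen stands meta to that link. C3 is a reacting atom, so the varied group sits directly on an atom that gains a bond. Each reactant has a methyl ester on C1: C5 is the ester carbon, O4 its carbonyl oxygen, and a methoxy group stands on C5. C1 carries one hydrogen and the formal negative charge. N8 carries the formal positive charge and is joined to C1 and, by a triple bond, to C3. In both reactions one new bond forms, C3-O4, and no bond breaks. C5-O4 drops to a single bond, C1-C5 rises to a double bond, and C3-N8, triple in the reactant, is drawn double in the product. Each product is a neutral oxazole, a five-membered ring. Its ring runs through O4, C3, N8, C1 and C5, with the methoxy group on C5, the varied group on C3 and a hydrogen on C1.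

The kind of energy and the level stay the same throughout: electronic energy, at B3LYP-D3(BJ)/def2-SVP; the energies in both media rest on the geometries optimised in the gas phase; either member's barrier starts from the reactant at its lowest located minimum; which barrier is the lower is said only for gaps over 1.0 kcal/mol. The 4-fluorophenyl member comes to a barrier of 7.1 kcal/mol in the gas phase, the 3-pyridyl member to one of 6.0 kcal/mol: the two lie 1.1 kcal/mol apart, and the 3-pyridyl member has the lower barrier. In a conductor-like polarizable continuum model of acetonitrile the calculation gives 9.3 kcal/mol for the 4-fluorophenyl member and 7.7 kcal/mol for the 3-pyridyl member: the 3-pyridyl member has the lower barrier, by 1.6 kcal/mol. From the gas phase to the conductor-like model of acetonitrile the 4-fluorophenyl member's barrier moves by +2.2 kcal/mol and the 3-pyridyl member's by +1.7 kcal/mol; the gap, the 3-pyridyl member's barrier less the 4-fluorophenyl member's, goes from -1.1 kcal/mol to -1.6 kcal/mol: a move of 0.5 kcal/mol. Across 39 counted pairs of 40 reactions in this class, the same change of medium moves a barrier by 1.4 kcal/mol in the median and a pair's gap by 0.5 kcal/mol, sizes without sign; eight of ten gaps move by 1.1 kcal/mol or less; among the 22 pairs with a called gap in the gas phase the order is the same in the conductor-like model of acetonitrile for 14, the other way round for none and too close to call for 8; the count takes in this pair too. With a further pair of the class in view, the gap in the conductor-like model of acetonitrile is usually found within 1.1 kcal/mol of the gap in the gas phase; a single barrier is another matter: its median move, 1.4 kcal/mol, is at least twice the gap's, 0.5 kcal/mol; none of these numbers says how accurate the continuum model is. Here the gap moves by 0.5 kcal/mol, which is within the allowance of 1.1 kcal/mol; and the order stands: the lower barrier is the 3-pyridyl member's in the gas phase and in the conductor-like model of acetonitrile.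

How often such an estimate holds was counted on some computed cases of the class; for further cases it may hold less often.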